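The step as drawn is `c1coc(/[CH:8]=[CH:1]/[CH:4]=[CH:7]/COC[CH:3]=[CH2:6])n1>>c1coc([C@@H:8]2[CH2:6][C@H:3]3COC[C@@H:7]3[CH:4]=[CH:1]2)n1`. An oxazole ring sits on C8, at one end of the conjugated pair of double bonds C1-C8 and C7-C4. C7, at the other end, carries a methylene group, and this leads through the ether oxygen and a second methylene group to C3. C3 and the terminal methylene carbon C6 make up a vinyl group. The step drawn here, read from left to right, is an intramolecular Diels-Alder reaction. The new bonds C7-C3 and C8-C6 form, C4-C1 rises to a double bond, and C1-C8, C7-C4 and C3-C6 each drop to a single bond. The product carries a six-membered carbocycle fused to a five-membered ring that holds the ether oxygen. At the transition state the ring fusion is trans.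

From these structures the forecaster reasoned that the oxazole would be a weak withdrawing group and that the vinyl group would be unactivated. The forecaster expected a barrier close to that of a plain hydrocarbon reaction, since neither partner offered a strong donor-acceptor match. The forecaster reasoned that the short tether would make the trans approach geometrically demanding, and it expected the barrier to sit above that of an intermolecular parent. For the overall change, the forecaster reasoned that trading two pi bonds for two sigma bonds should release a great deal of energy. It expected the trans ring fusion and the lost conjugation between diene and oxazole to take a little of that back.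

The word barrier still leaves open which energy is meant. Unless the sentence names something else, read every energy as electronic energy at ωB97M-V/def2-TZVP on geometries from B3LYP-D3(BJ)/def2-SVP in the gas phase and every barrier as measured from the reactant at its lowest located minimum. For this saddle point the calculation arrives at a barrier of 26.2 kcal/mol above the reactant at its lowest located minimum, in electronic energy at ωB97M-V/def2-TZVP//B3LYP-D3(BJ)/def2-SVP in the gas phase. The blind forecast of 27.0 kcal/mol for the barrier in electronic energy above the reactant at its lowest located minimum at ωB97M-V/def2-TZVP//B3LYP-D3(BJ)/def2-SVP in the gas phase was 0.8 kcal/mol too high, which counts as a hit.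

Zero-point energy is the vibrational energy that a molecule keeps even at absolute zero. Including it gives a barrier of 27.1 kcal/mol above the reactant at its lowest located minimum, in electronic energy with zero-point energy at ωB97M-V/def2-TZVP//B3LYP-D3(BJ)/def2-SVP in the gas phase. Enthalpy gives a barrier of 25.8 kcal/mol above the reactant at its lowest located minimum, in enthalpy at ωB97M-V/def2-TZVP//B3LYP-D3(BJ)/def2-SVP in the gas phase. Free energy gives a barrier of 29.9 kcal/mol above the reactant at its lowest located minimum, in free energy (harmonic, 1 atm) at ωB97M-V/def2-TZVP//B3LYP-D3(BJ)/def2-SVP in the gas phase. With the low modes treated separately, the figure is a barrier of 29.0 kcal/mol above the reactant at its lowest located minimum, in free energy (low modes after Grimme, 1 atm) at ωB97M-V/def2-TZVP//B3LYP-D3(BJ)/def2-SVP in the gas phase. A change of standard state gives a barrier of 29.9 kcal/mol above the reactant at its lowest located minimum, in free energy (harmonic, 1 M) at ωB97M-V/def2-TZVP//B3LYP-D3(BJ)/def2-SVP in the gas phase. The same change, with the low modes treated separately, gives a barrier of 29.0 kcal/mol above the reactant at its lowest located minimum, in free energy (low modes after Grimme, 1 M) at ωB97M-V/def2-TZVP//B3LYP-D3(BJ)/def2-SVP in the gas phase.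

The level of theory is the other thing that can be varied. Keeping the structures of the saddle point and of the minima on both sides as B3LYP-D3(BJ)/def2-SVP gave them, the barrier in electronic energy above the reactant at its lowest located minimum in the gas phase is 22.5 kcal/mol at B3LYP-D3(BJ)/def2-SVP, 28.8 kcal/mol at B3LYP/6-31G(d), 23.7 kcal/mol at M06-2X/6-31G(d), 25.1 kcal/mol at ωB97X-D/def2-SVP and 26.2 kcal/mol at ωB97M-V/def2-TZVP. In electronic energy in the gas phase, the change from B3LYP-D3(BJ)/def2-SVP to B3LYP/6-31G(d)//B3LYP-D3(BJ)/def2-SVP raises the barrier, counted from the reactant at its lowest located minimum, by 6.3 kcal/mol. In the same way, in electronic energy in the gas phase, the change from B3LYP-D3(BJ)/def2-SVP to M06-2X/6-31G(d)//B3LYP-D3(BJ)/def2-SVP raises the barrier, counted from the reactant at its lowest located minimum, by 1.2 kcal/mol. Likewise, in electronic energy in the gas phase, the change from B3LYP-D3(BJ)/def2-SVP to ωB97X-D/def2-SVP//B3LYP-D3(BJ)/def2-SVP raises the barrier, counted from the reactant at its lowest located minimum, by 2.6 kcal/mol.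

The step closes with a reaction energy that comes to -37.5 kcal/mol between the minima at the two ends of the path, in electronic energy at ωB97M-V/def2-TZVP//B3LYP-D3(BJ)/def2-SVP in the gas phase. It also shows a reaction energy that comes to -31.4 kcal/mol between the minima at the two ends of the path, in electronic energy at B3LYP-D3(BJ)/def2-SVP in the gas phase. It shows as well a reaction energy that comes to -32.7 kcal/mol between the reactant and the product, each at its lowest located minimum, in electronic energy at ωB97M-V/def2-TZVP//B3LYP-D3(BJ)/def2-SVP in the gas phase. The blind forecast of -33.0 kcal/mol for the reaction energy in electronic energy between the reactant and the product, each at its lowest located minimum at ωB97M-V/def2-TZVP//B3LYP-D3(BJ)/def2-SVP in the gas phase was 0.3 kcal/mol too low, which counts as a hit.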